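`C[C:8](=[O:10])[CH:7]=[C:5]=[O:9].FC(F)(F)[C:3]#[CH:4]>>C[c:8]1[o:10][c:3](C(F)(F)F)[cH:4][c:5](=[O:9])[cH:7]1`

`C[C:8](=[O:10])[CH:7]=[C:5]=[O:9].Brc1ccc([C:3]#[CH:4])cc1>>C[c:8]1[o:10][c:3](-c2ccc(Br)cc2)[cH:4][c:5](=[O:9])[cH:7]1`

Taken from left to right as drawn, the one reaction is a [4+2] cycloaddition of an alpha-oxoketene with an alkyne to a 4H-pyran-4-one and so is the other.

The single change between the two structures is the group on C3: a trifluoromethyl group in the trifluoromethyl member, a 4-bromophenyl group in the 4-bromophenyl member. The left-hand side of each reaction holds two separate molecules, the alpha-oxoketene, which is the same in both members, and a terminal alkyne that bears the changed group. The right-hand side of each holds one molecule, which contains a six-membered ring with one oxygen atom in it. That ring is closed by the new bonds O10-C3 and C5-C4, which are present in both members and absent from both left-hand sides. No pair of atoms bonded on the left-hand side is parted on the right-hand side. The double bonds O10-C8 and C7-C5 are gone, and each drops to a single bond. The triple bond C3-C4 is gone as well, and a double bond stands between these atoms on the right-hand side. C8-C7 rises to a double bond. On the left-hand side, C3 is the inner alkyne carbon; on the right-hand side, it is the ring carbon bonded to O10 and C4. In both members, then, the changed group stands directly on an atom whose bonds change, on each side of the reaction.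

Neither the level nor the medium changes: each number is a reaction energy at B3LYP-D3(BJ)/def2-SVP in the gas phase; either member's reaction energy is a difference between the separate, relaxed molecules of the two sides: right-hand side less left-hand side; structures are not part of the comparison: reactants and products are those of B3LYP-D3(BJ)/def2-SVP, and so are the harmonic frequencies; reaction energies are ranked with their signs, the more negative being the lower, and not ranked at 1.0 kcal/mol or less apart; free energy is meant at 298.15 K, with each molecule as an ideal gas at 1 atm; two molecules end as one in both reactions: translation and rotation are given up for vibration, a loss of entropy that the free energy counts and the electronic energy does not.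

The reaction energies in electronic energy are -66.6 kcal/mol (the trifluoromethyl member) and -63.9 kcal/mol (the 4-bromophenyl member), so that the trifluoromethyl member lies 2.7 kcal/mol lower.

In free energy the trifluoromethyl member shows a reaction energy of -47.5 kcal/mol, the 4-bromophenyl member one of -45.0 kcal/mol, so that the trifluoromethyl member lies 2.5 kcal/mol lower.

The difference, the 4-bromophenyl member's reaction energy less the trifluoromethyl member's, is what a formal exchange would cost or give: the 4-bromophenyl member's reaction forwards together with the trifluoromethyl member's backwards.

The shifts from electronic energy to free energy are +19.1 kcal/mol (the trifluoromethyl member) and +18.9 kcal/mol (the 4-bromophenyl member): the difference goes from +2.7 kcal/mol to +2.5 kcal/mol, a change of 0.2 kcal/mol.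

In this class, where 333 pairs of 229 reactions are counted, a reaction energy shifts by 18.8 kcal/mol in the median, a difference by 0.5 kcal/mol (sizes only); eight in ten differences change by 1.1 kcal/mol at most; for the 217 pairs that can be ranked in electronic energy, the ranking in free energy is the same in 201, reversed in none and too close to call in 16; this pair was itself counted.

If the pair is a new one of this class, carry the difference in electronic energy over unchanged; eight times out of ten the difference in free energy lies within 1.1 kcal/mol of that; in 201 of the 217 ranked pairs the lower member stays the same; for a single reaction energy the median shift is 18.8 kcal/mol, two times the difference's 0.5 kcal/mol or more; the accuracy of the harmonic treatment is not what these counts test.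

The rule, applied to this pair, misses by 0.2 kcal/mol, within the 1.1 kcal/mol allowed; the trifluoromethyl member stays the lower member, in electronic energy and in free energy.

How often such an estimate holds was counted on some computed cases of the class; for further cases it may hold less often.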